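`CC[C:1](C)=[N+:3]=[N-:5].C/[CH:7]=[CH:6]\OC(F)(F)F`

Two bonds have to be made in this step, C1-C7 and N5-C6, and nothing has to be broken outright. The reaction as drawn is `CC[C:1](C)=[N+:3]=[N-:5].C/[CH:7]=[CH:6]\OC(F)(F)F>>CC[C@@:1]1(C)[N:3]=[N:5][C@H:6](OC(F)(F)F)[C@@H:7]1C`. C1-N3 drops to a single bond, and C7-C6 drops to a single bond. As drawn, from left to right, this step is a 1,3-dipolar cycloaddition of a diazo compound to an alkene.

On the left of the drawing, C1 carries a methyl group and an ethyl group and is joined by a double bond to N3, which bears the formal positive charge. N5 stands at the end of that chain and bears the formal negative charge. In the alkene, C6 carries an oxygen with a trifluoromethyl group on it, C7 carries a methyl group, and each of these two carbons has one hydrogen. C1 carries no hydrogen on either side of the arrow, while C6 and C7 keep theirs. In the drawn product, C1 is joined to C7 and N5 is joined to C6, so a five-membered ring closes and both formal charges are gone. N3-N5 is drawn as a double bond on both sides of the arrow.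

Following the path takes energies and bond orders. The level is B3LYP-D3(BJ)/def2-SVP in the gas phase, the energies are given in electronic energy and a barrier is counted from the complex of the two partners, unless something else is named. Bond orders are Wiberg bond orders in the IAO basis. The four atoms to watch are C1, C7, N5 and C6.

How far apart do C1 and C7, and N5 and C6, stand near the opening of the stretch? The point at 2% of the stretch of the path in which the bonds change has an electronic energy at B3LYP-D3(BJ)/def2-SVP in the gas phase of 9.4 kcal/mol above the complex of the two partners, with 2.70 Å for C1-C7 (bond order 0.06), 2.62 Å for N5-C6 (0.05).

Where does the transition state lie? The transition state lies at 41% of the stretch of the path in which the bonds change.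

How high does that saddle point stand? The calculation gives a barrier that comes to 18.4 kcal/mol above the complex of the two partners, in electronic energy at B3LYP-D3(BJ)/def2-SVP in the gas phase. Beside it stands a barrier that comes to 19.5 kcal/mol above the complex of the two partners, in electronic energy at ωB97M-V/def2-TZVP//B3LYP-D3(BJ)/def2-SVP in the gas phase.

How far have the bond changes come at that saddle point? Judged by how far the bond changes have come at the transition state, 33% on average (under 40% early, over 60% late), the transition state is early; the per cent of the stretch says where it lies on the way, which is another measure. The path has a single stage.

C1-C7 and N5-C6 are the bonds to look at again on the product side of the transition state. What lengths and bond orders do they have there? The point at 77% of the stretch of the path in which the bonds change has an electronic energy at B3LYP-D3(BJ)/def2-SVP in the gas phase of 0.1 kcal/mol below the complex of the two partners, with 1.83 Å for C1-C7 (bond order 0.82), 1.89 Å for N5-C6 (0.72). The point at 77% of that stretch is not the path's end: its energy stands 27.3 kcal/mol above the minimum at the product end of the path. The calculation finds a -27.4 kcal/mol reaction energy between the minima at the two ends of the path, in electronic energy at B3LYP-D3(BJ)/def2-SVP in the gas phase. With the geometries unchanged, a better level, ωB97M-V/def2-TZVP, gives this step a reaction energy of -36.9 kcal/mol.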